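`COC[N:5]=[N+:9]=[N-:4].CC(=O)[C:3]#[CH:6]`

The ring in which the bonds change holds five atoms: N5, N9 and N4 of the azide, C3 and C6 of the alkyne, in the reaction `COC[N:5]=[N+:9]=[N-:4].CC(=O)[C:3]#[CH:6]>>COC[n:5]1[n:9][n:4][c:3](C(C)=O)[cH:6]1`. The step drawn here, read from left to right, is a 1,3-dipolar cycloaddition of an azide to an alkyne.

The azide is a chain of three nitrogens. N5 carries the methoxymethyl group, N9 stands in the middle with a formal positive charge, and N4 is the end atom with a formal negative charge. The alkyne has a triple bond between two carbons: C6 carries a hydrogen and C3 carries the acetyl group.

Two bonds form, N5-C6 and N4-C3. Each joins one end of the nitrogen chain to one carbon of the alkyne. In the drawn product N5 is bound to N9 and C6, N4 is bound to N9 and C3, and C3 is bound to C6, which closes a ring of five atoms. The methoxymethyl group stays on N5 and the acetyl group stays on C3, both outside the ring.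

For the energies that come next, unless something else is named, an energy here is an electronic energy at B3LYP-D3(BJ)/def2-SVP in the gas phase and a barrier is counted from the complex of the two partners. For the bonds, the bond orders are of Wiberg's kind, in the IAO basis. The atoms to watch are N5 with C6 and N4 with C3, the two pairs that the new bonds join. Along the path, the point at 26% of the stretch of the path in which the bonds change has an electronic energy at B3LYP-D3(BJ)/def2-SVP in the gas phase of 16.2 kcal/mol above the complex of the two partners, with 2.11 Å for N5-C6 (bond order 0.28), 2.39 Å for N4-C3 (0.18).

The next matter is the top of the energy profile. Where does the transition state lie? The transition state comes at 31% of the stretch of the path in which the bonds change.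

How high does it stand? The climb comes out as a barrier that comes to 16.6 kcal/mol above the complex of the two partners, in electronic energy at B3LYP-D3(BJ)/def2-SVP in the gas phase. Beside it stands a barrier that comes to 19.7 kcal/mol above the complex of the two partners, in electronic energy at ωB97M-V/def2-TZVP//B3LYP-D3(BJ)/def2-SVP in the gas phase.

How far have the two new bonds come at the transition state? The two forming bonds have made 22% of their change in bond order at the transition state, on average: by that measure (under 40% early, over 60% late) it is early; where it lies on the way, in per cent of the stretch, is another measure. The path runs in one stage.

N9 lies between N5 and N4 in the ring, and C6-C3 lies between the two new bonds. Back at N5-C6 and N4-C3, the point at 96% of the stretch of the path in which the bonds change has an electronic energy at B3LYP-D3(BJ)/def2-SVP in the gas phase of 51.0 kcal/mol below the complex of the two partners, with 1.41 Å for N5-C6 (bond order 1.18), 1.46 Å for N4-C3 (1.20). The path goes on beyond the point at 96% of that stretch: the energy there is still 21.5 kcal/mol above the minimum at the product end of the path. The calculation finds a reaction energy of -72.5 kcal/mol between the minima at the two ends of the path, in electronic energy at B3LYP-D3(BJ)/def2-SVP in the gas phase.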